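Let us put the step on the board: `c1(OCC)nc(C#N)cc(N(C(=O)NCc2cc(c(-c3c(nn(C)c3)C(F)(F)F)nn2)C)C[CH:3]=[CH2:5])[c:4]1>>N1(C(NCc2cc(C)c(-c3cn(nc3C(F)(F)F)C)nn2)=O)c2[c:4](c(nc(c2)C#N)OCC)[CH2:5][CH:3]C1`. We read the surroundings of the reacting atoms off the drawing. C4 is the radical carbon of the pyridine ring, and its two ring neighbours carry the ethoxy group and the urea nitrogen. That nitrogen also bears the allyl arm, whose double bond joins C3 to the terminal carbon C5. The cyano group stands on the ring carbon next to the ring nitrogen. C5-C4 forms, C5-C3 turns into a single bond, and the product carries its radical on C3. The step is a closure of a six-membered ring by an aryl radical at an allyl group.

What should we look for from these structures alone? The forecaster reasoned that an aryl radical would be very reactive and the step strongly exothermic. It expected an early transition state, with C5 distant from C4 and the alkene only slightly stretched. The forecaster argued that the cyano group and the ring nitrogen should make the radical more electrophilic and help slightly. The forecaster thought the tether would have to bend for the orbital at C4 to reach C5, and that this would add to the barrier. Freezing the rotors of the allyl arm should cost a little free energy as well.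

Now the forming bond: the calculation gives a C5-C4 separation of 2.35 Å at the transition state. The guess of 2.30 Å for C5-C4 proved 0.05 Å too short. The double bond of the allyl arm comes next. The computed structures give a C5-C3 length of 1.32 Å at the path's start, beside C5-C3 of length 1.34 Å in the transition state. We add C5-C3 measuring 1.49 Å at the path's product end, with C5-C4 at 1.50 Å at the product end of the path.

How high is the climb? For the energies, counting starts at the starting minimum, with gas-phase free energy (low modes treated after Grimme, at 298 K and 1 atm). The neural network potential OrbMol v2 produced both geometries and energies. The computation returns a barrier of 3.8 kcal/mol. The blind guess of 9.0 kcal/mol for the barrier ended up 5.2 kcal/mol too high. And the overall balance of the step? Here we find a reaction energy of -41.0 kcal/mol from the first minimum to the last. The barrier is that of a single starting conformer. The potential imitates ωB97M-V in def2-TZVPD.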